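We start from the drawing: `Cl[C:8]1=[CH:1]C[CH:6]=[CH:7]1.COC(=O)[C:4](SC)=[CH2:3]>>COC(=O)[C@:4]1(SC)[C@H:1]2C[C@H:6]([CH:7]=[C:8]2Cl)[CH2:3]1`. On the five-membered ring, chlorine sits on C8, and C8 is bonded to the reacting carbon C1. The other reacting carbon of the ring, C6, is bonded to C7, which carries a hydrogen, and a methylene group links C1 and C6. On the open-chain partner, C4 carries both the ester group and the methylthio group, while C3 is a methylene end. Two bonds form as drawn: C1-C4 forms and C6-C3 forms. In the same step C1-C8 drops to a single bond, C7-C6 drops to a single bond, C4-C3 drops to a single bond, and C8-C7 rises to a double bond. As drawn, from left to right, this step is a Diels-Alder reaction. The saddle point here is endo, with six reacting atoms in its ring, and the ester carbonyl group is s-cis to the reacting C4-C3 double bond.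

How high is the barrier at this one saddle point? And how far does that number move when we change the kind of energy, or the level on the same geometries? To begin with, here the level is ωB97M-V/def2-TZVP//B3LYP-D3(BJ)/def2-SVP in the gas phase, energies are told in electronic energy and a barrier is measured from the separated molecules, save where something else is named. The calculation finds a 12.6 kcal/mol barrier in electronic energy above the separated molecules at ωB97M-V/def2-TZVP//B3LYP-D3(BJ)/def2-SVP in the gas phase.

Now we walk through the kinds of energy. With the zero-point term included, we have a 14.3 kcal/mol barrier in electronic energy with zero-point energy above the separated molecules at ωB97M-V/def2-TZVP//B3LYP-D3(BJ)/def2-SVP in the gas phase. Enthalpy comes next, with a 13.7 kcal/mol barrier in enthalpy above the separated molecules at ωB97M-V/def2-TZVP//B3LYP-D3(BJ)/def2-SVP in the gas phase. Then we reach free energy and write down a 28.2 kcal/mol barrier in free energy (harmonic, 1 atm) above the separated molecules at ωB97M-V/def2-TZVP//B3LYP-D3(BJ)/def2-SVP in the gas phase.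

The treatment of low modes after Grimme gives each vibration an entropy between that of a harmonic oscillator and that of a free rotor, closer to the rotor the softer the vibration, while zero-point energy and enthalpy stay harmonic. That treatment yields a 28.7 kcal/mol barrier in free energy (low modes after Grimme, 1 atm) above the separated molecules at ωB97M-V/def2-TZVP//B3LYP-D3(BJ)/def2-SVP in the gas phase. The standard state comes last, with a 26.3 kcal/mol barrier in free energy (harmonic, 1 M) above the separated molecules at ωB97M-V/def2-TZVP//B3LYP-D3(BJ)/def2-SVP in the gas phase and a 26.8 kcal/mol barrier in free energy (low modes after Grimme, 1 M) above the separated molecules at ωB97M-V/def2-TZVP//B3LYP-D3(BJ)/def2-SVP in the gas phase.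

Next we hold the geometries still and change the level. Side by side, one set of structures, the saddle point and the minima on both sides as optimised at B3LYP-D3(BJ)/def2-SVP, gives a barrier in electronic energy above the separated molecules in the gas phase of 4.2 kcal/mol at B3LYP-D3(BJ)/def2-SVP, 9.5 kcal/mol at B3LYP-D3(BJ)/def2-TZVP, 9.8 kcal/mol at M06-2X/6-311+G(d,p), 9.5 kcal/mol at ωB97X-D/def2-SVP and 12.6 kcal/mol at ωB97M-V/def2-TZVP. Now we take each level against the one that made the geometries. For the triple-zeta basis, set against B3LYP-D3(BJ)/def2-SVP, B3LYP-D3(BJ)/def2-TZVP//B3LYP-D3(BJ)/def2-SVP raises the barrier, counted from the separated molecules, by 5.3 kcal/mol; both barriers are in electronic energy in the gas phase. Turning to another functional, set against B3LYP-D3(BJ)/def2-SVP, M06-2X/6-311+G(d,p)//B3LYP-D3(BJ)/def2-SVP raises the barrier, counted from the separated molecules, by 5.6 kcal/mol; both barriers are in electronic energy in the gas phase. For our third comparison, set against B3LYP-D3(BJ)/def2-SVP, ωB97X-D/def2-SVP//B3LYP-D3(BJ)/def2-SVP raises the barrier, counted from the separated molecules, by 5.3 kcal/mol; both barriers are in electronic energy in the gas phase.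

Where does the step lead? In the product `COC(=O)[C@@:4]1(SC)[CH2:3][C@H:6]2[CH:7]=[C:8](Cl)[C@@H:1]1C2`, chlorine stays on C8, C7 and C8 share the double bond, and C4 keeps both of its groups. The step has a reaction energy of -25.9 kcal/mol in electronic energy between the minima at the two ends of the path at ωB97M-V/def2-TZVP//B3LYP-D3(BJ)/def2-SVP in the gas phase. The geometry's own level has a reaction energy of -21.7 kcal/mol in electronic energy between the minima at the two ends of the path at B3LYP-D3(BJ)/def2-SVP in the gas phase.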